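`COC(=O)c1ccc(/[N:5]=[CH:4]/[C:9](C(=O)OC)=[N+:2]=[N-:7])cc1`

Look at the left-hand structure before anything else. What sits on the reacting atoms? N5 carries a benzene ring, and that ring bears an ester group para to N5. N5 is doubly bonded to C4, which holds one hydrogen. C4 is joined to C9, and C9 carries a second ester group and the diazo group, with N2 in the middle and N7 at the end. N2 has a formal plus charge, N7 a formal minus charge. Here is the whole change, with labels on the reacting atoms: `COC(=O)c1ccc(/[N:5]=[CH:4]/[C:9](C(=O)OC)=[N+:2]=[N-:7])cc1>>COC(=O)c1ccc(-[n:5]2[cH:4][c:9](C(=O)OC)[n:2][n:7]2)cc1`. What has to happen? The end of the diazo group reaches the imine nitrogen, and N5-N7 forms as the one new bond. The right-hand structure has a five-membered ring in place of the open chain.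

As drawn, from left to right, this step is a ring closure of an alpha-diazoimine to a 1,2,3-triazole.

Two questions are open for you. How high is the barrier to this closure, and how far does that number differ from level to level? The saddle point and the minima on both sides were optimised at B3LYP-D3(BJ)/def2-SVP, and every other level here is a single point on those structures. Unless something else is named, an energy here is an electronic energy at B3LYP-D3(BJ)/def2-SVP in the gas phase, and a barrier is counted from the reactant at its lowest located minimum. What is the height at the geometry's own level? The calculation gives a barrier of 7.4 kcal/mol in electronic energy above the reactant at its lowest located minimum at B3LYP-D3(BJ)/def2-SVP in the gas phase. And the two ends of the step? Here you have a -13.0 kcal/mol reaction energy in electronic energy between the separate, relaxed molecules of the two sides at B3LYP-D3(BJ)/def2-SVP in the gas phase.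

Now change the level, one name at a time. Begin with the remaining level of the same functional name, and you find a barrier of 7.4 kcal/mol in electronic energy above the reactant at its lowest located minimum at B3LYP/6-31G(d)//B3LYP-D3(BJ)/def2-SVP in the gas phase. For the two ends, you get a -13.4 kcal/mol reaction energy in electronic energy between the separate, relaxed molecules of the two sides at B3LYP/6-31G(d)//B3LYP-D3(BJ)/def2-SVP in the gas phase. What is the shift? Going from B3LYP-D3(BJ)/def2-SVP to B3LYP/6-31G(d)//B3LYP-D3(BJ)/def2-SVP, in electronic energy in the gas phase, moves the barrier, counted from the reactant at its lowest located minimum, by 0.0 kcal/mol, which counts as about the same.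

Next comes the other functional name, with the basis set of the geometry's own level. What comes out? You get a barrier of 7.8 kcal/mol in electronic energy above the reactant at its lowest located minimum at PBE0-D3(BJ)/def2-SVP//B3LYP-D3(BJ)/def2-SVP in the gas phase. The two ends stand at a -18.4 kcal/mol reaction energy in electronic energy between the separate, relaxed molecules of the two sides at PBE0-D3(BJ)/def2-SVP//B3LYP-D3(BJ)/def2-SVP in the gas phase. And the shift? Going from B3LYP-D3(BJ)/def2-SVP to PBE0-D3(BJ)/def2-SVP//B3LYP-D3(BJ)/def2-SVP, in electronic energy in the gas phase, moves the barrier, counted from the reactant at its lowest located minimum, by 0.3 kcal/mol, which counts as about the same.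

One basis set remains, under that same functional name. Here you read a barrier of 8.5 kcal/mol in electronic energy above the reactant at its lowest located minimum at PBE0-D3(BJ)/def2-TZVP//B3LYP-D3(BJ)/def2-SVP in the gas phase. For the two ends, there is a -17.5 kcal/mol reaction energy in electronic energy between the separate, relaxed molecules of the two sides at PBE0-D3(BJ)/def2-TZVP//B3LYP-D3(BJ)/def2-SVP in the gas phase. And the last shift? Going from B3LYP-D3(BJ)/def2-SVP to PBE0-D3(BJ)/def2-TZVP//B3LYP-D3(BJ)/def2-SVP, in electronic energy in the gas phase, raises the barrier, counted from the reactant at its lowest located minimum, by 1.1 kcal/mol.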